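Question: for the fragmentation of `[CH2:7]=[C:4](C#N)C[CH2:3][CH:9](C)[CH3:8]` into `C=CC` and `CC1(C#N)CC1`, how does the calculated barrier depend on the level at which the energy is evaluated?

Answer. At the saddle point the reacting atoms form a ring of six: H8, C8, C9, C3, C4 and C7. The labelled reaction is `C[CH:9]([CH3:8])[CH2:3]C[C:4](C#N)=[CH2:7]>>C[CH:9]=[CH2:8].N#C[C:4]1([CH3:7])C[CH2:3]1`. Reading round that ring, C8-H8 breaks and C7-H8 forms, so the hydrogen passes from a methyl carbon of the branched end to the methylene end of the alkene. C9-C3 breaks and C3-C4 forms. The carbon between C3 and C4 stays bonded to both, so the new bond closes a cyclopropane that carries the cyano group and the new methyl group on C4. C9-C8 rises to a double bond, which gives the propene, and C4-C7 drops to a single bond. Two bonds break and two bonds form in the same step, and one molecule becomes two.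

The saddle point and the minima on both sides were optimised at B3LYP-D3(BJ)/def2-SVP in the gas phase; the other two levels are single points on those geometries. Two things are open. What does going to each of the other levels do to the barrier? And how high is the barrier at each of the three?

A convention comes before any energy: unless something else is named, an energy here is an electronic energy at B3LYP-D3(BJ)/def2-SVP in the gas phase, and a barrier is counted from the minimum at the reactant end of the path.

The shifts are taken one level after the other. Set against B3LYP-D3(BJ)/def2-SVP, M06-2X/def2-TZVP//B3LYP-D3(BJ)/def2-SVP raises the barrier, counted from the minimum at the reactant end of the path, by 6.4 kcal/mol, both in electronic energy in the gas phase. Set against B3LYP-D3(BJ)/def2-SVP, ωB97M-V/def2-TZVP//B3LYP-D3(BJ)/def2-SVP raises the barrier, counted from the minimum at the reactant end of the path, by 8.8 kcal/mol, both in electronic energy in the gas phase.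

The barriers themselves stand in the same order of levels: with the saddle point and the minima on both sides kept as optimised at B3LYP-D3(BJ)/def2-SVP, the barrier in electronic energy above the minimum at the reactant end of the path in the gas phase comes to 86.4 kcal/mol at B3LYP-D3(BJ)/def2-SVP, 92.8 kcal/mol at M06-2X/def2-TZVP and 95.2 kcal/mol at ωB97M-V/def2-TZVP.

The energy change of the whole step is the remaining quantity. At the geometry's own level the calculation finds a reaction energy in electronic energy between the minima at the two ends of the path at B3LYP-D3(BJ)/def2-SVP in the gas phase that comes to 25.2 kcal/mol. The first single point yields a reaction energy in electronic energy between the minima at the two ends of the path at M06-2X/def2-TZVP//B3LYP-D3(BJ)/def2-SVP in the gas phase that comes to 20.5 kcal/mol. The second single point has a reaction energy in electronic energy between the minima at the two ends of the path at ωB97M-V/def2-TZVP//B3LYP-D3(BJ)/def2-SVP in the gas phase that comes to 22.6 kcal/mol.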